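`C[C:7](=[CH2:3])[CH2:2][B-:4](F)(F)[N+:6](C)=[CH2:1]`

Let us begin with what stays put in both reactions. Boron B4 carries two fluorines and is bonded to N6. N6 carries a methyl group and a double bond to the methylene carbon C1. B4 also holds C2, C2 is bonded to C7, and C7 carries a double bond to the terminal carbon C3. We write the methyl member as a reaction, `C[C:7](=[CH2:3])[CH2:2][B-:4](F)(F)[N+:6](C)=[CH2:1]>>C[C:7]([CH2:3][CH2:1][N:6](C)[B:4](F)F)=[CH2:2]`, and the 3-cyanophenyl member beside it, `C[N+:6]([B-:4](F)(F)[CH2:2][C:7](c1cccc(C#N)c1)=[CH2:3])=[CH2:1]>>C[N:6]([B:4](F)F)[CH2:1][CH2:3][C:7](c1cccc(C#N)c1)=[CH2:2]`.

In both, C3-C1 forms and C2-B4 breaks in the same step, and the reacting atoms make up a ring of six: C1, C3, C7, C2, B4 and N6. On the drawing, C7-C2 rises to a double bond, while C3-C7 and N6-C1 each drop to a single bond.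

One thing differs: the group on C7. The methyl member has a methyl group there, and the other member has a 3-cyanophenyl group. C7 keeps both its neighbours, C2 and C3, so the group stands on no atom that gains or loses a bond partner. It stands next to C3, which takes up C1, and next to C2, which lets go of B4.

That leaves us three questions. What does the swap do to the barrier? How do the new bond C3-C1 and the departing bond C2-B4 stand at each transition state? And where does each reaction end?

Unless something else is named, barriers are counted from the reactant at its lowest located minimum and given in electronic energy, in the gas phase, at ωB97M-V/def2-TZVP//B3LYP-D3(BJ)/def2-SVP. In the calculation, from the 3-cyanophenyl member to the methyl member the barrier in electronic energy above the reactant at its lowest located minimum at ωB97M-V/def2-TZVP//B3LYP-D3(BJ)/def2-SVP in the gas phase goes down by 2.0 kcal/mol, from 8.9 kcal/mol to 6.9 kcal/mol.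

Now we look at each transition state, and each member has a chair there. By bond order is meant the Wiberg bond order in the IAO basis, by charge the IAO charge, at B3LYP-D3(BJ)/def2-SVP. We start from the neighbour C3 and take its new bond to C1, setting C2-B4 beside it. How far has each come in the methyl member? At the transition state of the methyl member, C2-B4 is less advanced than C3-C1. We put that question to the 3-cyanophenyl member too: at the transition state of the 3-cyanophenyl member, C2-B4 is less advanced than C3-C1.

Where along the path do these saddle points stand? The transition state is early in both members.

How much of the bond change is done on average, what charge sits on C3, C2, B4 and C1, and how evenly do the two bonds move? The two members are about the same in the mean share of their change in bond order that the two forming and breaking bonds have made, the charge on C3, the charge on C2, the charge on B4, the charge on C1 and the synchronicity, all at the transition state.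

Where does the step end? The reaction energy in electronic energy between the reactant and the product, each at its lowest located minimum at ωB97M-V/def2-TZVP//B3LYP-D3(BJ)/def2-SVP in the gas phase for the 3-cyanophenyl member, -23.8 kcal/mol, and that for the methyl member, -24.7 kcal/mol, are about the same.

To close, a second pair of barriers goes on the board: the barrier in electronic energy above the reactant at its lowest located minimum at B3LYP-D3(BJ)/def2-SVP in the gas phase for the 3-cyanophenyl member, 4.7 kcal/mol, and that for the methyl member, 4.0 kcal/mol, are about the same.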